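`CCOC(=O)C[S:1]C.C[CH2:2][Cl:9]`

Let us stand at the board and take the structures as drawn. Sulfur S1 carries a methyl group and a methylene group, and that methylene bears an ethyl ester group. C2 carries a methyl group, two hydrogens and Cl9. The reaction as drawn is `CCOC(=O)C[S:1]C.C[CH2:2][Cl:9]>>CCOC(=O)C[S@+:1](C)[CH2:2]C.[Cl-:9]`. As drawn, from left to right, this step is a bimolecular alkylation of a sulfide by an alkyl halide to a sulfonium salt. S1-C2 forms and C2-Cl9 breaks. The left side shows two neutral molecules. The right side shows S1 with three carbon groups and a positive charge, next to a chloride anion.

From these structures the forecaster reasoned that the step would create separated charges out of a neutral pair. It expected the ester group to make S1 a weaker nucleophile and to raise the barrier a little. The forecaster judged chloride a moderate leaving group on an unactivated primary carbon. The forecaster concluded that these features should fix the height of the barrier. The forecaster reasoned that charge should build at S1 before chloride could depart, so C2-Cl9 would change before S1-C2; that inference is mistaken, since charge building first at S1 would mean that S1-C2 leads. The forecaster inferred that the transition state would be late. The forecaster expected the path to run as one continuous stage with no intermediate.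

We turn to the path now. Energies are given in electronic energy at B3LYP-D3(BJ)/ma-def2-SVP (with p functions on hydrogen) in a conductor-like polarizable continuum model of acetonitrile, unless something else is named, and a barrier is counted from the complex of the two partners; the geometries were optimised in that medium too. The charges are IAO charges and the bond orders are of Wiberg's kind, in the IAO basis.

Where do S1, C2 and Cl9 stand near the start of the stretch? At 5% of the stretch of the path in which the bonds change the electronic energy at B3LYP-D3(BJ)/ma-def2-SVP (with p functions on hydrogen) in a conductor-like polarizable continuum model of acetonitrile is 8.0 kcal/mol above the complex of the two partners, with S1-C2 at 2.92 Å (bond order 0.05), C2-Cl9 at 1.99 Å (0.85).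

Where on the path does the transition state lie? The transition state lies at 48% of the stretch of the path in which the bonds change. There we look again at S1-C2 and C2-Cl9, and at 48% of the stretch of the path in which the bonds change the electronic energy at B3LYP-D3(BJ)/ma-def2-SVP (with p functions on hydrogen) in a conductor-like polarizable continuum model of acetonitrile is 18.5 kcal/mol above the complex of the two partners, with S1-C2 at 2.50 Å (bond order 0.37), C2-Cl9 at 2.45 Å (0.40). On the position of this saddle point, the blind forecast that the transition state would be late does not hold: the two forming and breaking bonds have made 49% of their change in bond order at the transition state, on average: by that measure (under 40% early, over 60% late) it is central; where it lies on the way, in per cent of the stretch, is another measure. The blind forecast that C2-Cl9 would change before S1-C2 along the path has the numbers leaning in its favour: they put C2-Cl9 ahead, though not by enough on every measure for a firm call.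

How high is the climb? With the energies taken on the same geometries, the calculation offers a 26.5 kcal/mol barrier in electronic energy above the complex of the two partners at ωB97M-V/def2-TZVP//B3LYP-D3(BJ)/ma-def2-SVP (with p functions on hydrogen) in a conductor-like polarizable continuum model of acetonitrile. Beside it stands an 18.5 kcal/mol barrier in electronic energy above the complex of the two partners at B3LYP-D3(BJ)/ma-def2-SVP (with p functions on hydrogen) in a conductor-like polarizable continuum model of acetonitrile. The blind forecast of 25.0 kcal/mol for the barrier in electronic energy above the complex of the two partners at B3LYP-D3(BJ)/ma-def2-SVP (with p functions on hydrogen) in a conductor-like polarizable continuum model of acetonitrile came out 6.5 kcal/mol too high.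

Looking onward, the point at 48% of the stretch of the path in which the bonds change is not the path's end: its energy stands 25.0 kcal/mol above the minimum at the product end of the path. The step as a whole carries a reaction energy in electronic energy between the minima at the two ends of the path at B3LYP-D3(BJ)/ma-def2-SVP (with p functions on hydrogen) in a conductor-like polarizable continuum model of acetonitrile that comes to -6.5 kcal/mol. The blind forecast that the path would run in one stage holds: along the path the bonds change in one stage.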